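Here is the step as drawn, and you start with the groups at its reacting atoms: `Cl[C:9]#[N+:2][O-:6].N#CC[N:7]=[CH2:3]>>N#CC[N:7]1[C:9](Cl)=[N:2][O:6][CH2:3]1`. As drawn, from left to right, this step is a 1,3-dipolar cycloaddition of a nitrile oxide to an imine.

What do you see on the left? The nitrile oxide carries a chlorine on C9, and C9 is triple-bonded to N2. N2 bears the formal plus charge, and O6, bonded to N2, bears the formal minus charge. The imine has a double bond between N7 and C3. C3 is a methylene end, and N7 carries a cyanomethyl group, a methylene linked to a cyano group.

What stands on the right? One neutral molecule, with a ring of five atoms: N7, C9, N2, O6 and C3. Which bonds are new? C9-N7 forms, and O6-C3 forms. Which are gone? No bond breaks as drawn. N7-C3 drops to a single bond, and C9-N2, triple on the left, is double on the right. Neither N2 nor O6 bears a formal charge on the right.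

All energies are electronic energies in the gas phase; both levels are run on one set of geometries, from B3LYP-D3(BJ)/def2-SVP; reaction energies are differences between the separate, relaxed molecules of the two sides. For this step the calculation gives a reaction energy of -49.6 kcal/mol at M06-2X/def2-TZVP and of -52.6 kcal/mol at ωB97M-V/def2-TZVP; the shift is -3.0 kcal/mol. Over 74 counted steps of this class, the shift has its median at -2.8 kcal/mol; -3.5 kcal/mol to -1.8 kcal/mol holds eight of ten; this step, one of those counted, lies inside that span. Given a further step of the class, take 2.8 kcal/mol off its reaction energy at M06-2X/def2-TZVP to estimate the one at ωB97M-V/def2-TZVP, allowing 1.0 kcal/mol, as far as that span reaches from the median; that margin is on the change of level alone. Applied to this step, the rule turns -49.6 kcal/mol into -52.4 kcal/mol (less 2.8 kcal/mol); the calculation at ωB97M-V/def2-TZVP has -52.6 kcal/mol; the difference, 0.2 kcal/mol, is inside the margin.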